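The drawing comes first: `C[C:1](C)=[N+:9]=[N-:8].COC(OC)[C:2]#[C:7]C>>COC(OC)[C:2]1=[C:7](C)[N:8]=[N:9][C:1]1(C)C`. The forecaster thought about the two methyl groups on C1 as soon as it saw this. As drawn, from left to right, this step is a 1,3-dipolar cycloaddition of a diazo compound to an alkyne. Partner A is `C[C:1](C)=[N+:9]=[N-:8]`, which bears C1, N8 and N9, and partner B is `C[C:7]#[C:2]C(OC)OC`, which bears C2 and C7. I keep those two names from here on.

Let me read the structures myself. C1 carries two methyl groups and is joined to N9. N9 is joined to N8. C2 carries the dimethyl acetal group, C7 carries a methyl group, and a triple bond joins these two carbons. C1-C2 forms and N8-C7 forms, so a ring of five atoms closes.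

Now the forecast. The forecaster reasoned that those methyl groups would lift the filled orbital of partner A. It thought the acetal group on C2 would pull only weakly and the methyl group on C7 would donate. The forecaster expected the filled orbital of partner A to meet the empty orbital of partner B as the main interaction. It reasoned that an alkyne would be a reluctant partner here. The forecaster expected C1 with its two methyl groups to meet C2 with some difficulty. The forecaster guessed a barrier in free energy with the cost of bringing two molecules together counted in.

The forecaster reasoned that C1 would be the nucleophilic end and C2 the more electrophilic alkyne carbon, though it was probably mistaken about C2, as the groups on the alkyne would usually make C7 the more electrophilic one. It expected C1-C2 to be somewhat shorter than N8-C7 at the saddle point. The forecaster thought the overall step would release energy and the bonds would still be long at the saddle point. The forecaster concluded that the transition state would be early.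

I turn to the calculation and start with the saddle point itself. The calculation locates one with a single imaginary frequency of 384i cm-1, and the path has a single stage.

I take the carbon-carbon contact next. The optimised structure has C1-C2 measuring 2.34 Å at the transition state. The forecast of 2.25 Å for C1-C2 came out 0.09 Å too short, which counts as a hit. At the nitrogen end I read N8-C7 measuring 2.31 Å. The forecast of 2.40 Å for N8-C7 came out 0.09 Å too long, which counts as a hit. For scale I look at the finished ring, with C1-C2 measuring 1.51 Å at the product end of the path and N8-C7 measuring 1.44 Å.

Now the energies. Unless something else is named, an energy here is a free energy (harmonic, 1 atm) at ωB97M-V/def2-TZVP on geometries from B3LYP-D3(BJ)/def2-SVP in the gas phase and a barrier is counted from the separated molecules. Across the whole step the calculation gives a reaction energy of -42.7 kcal/mol at ωB97M-V/def2-TZVP//B3LYP-D3(BJ)/def2-SVP in the gas phase, in free energy (harmonic, 1 atm), between the separate, relaxed molecules of the two sides.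

What does it cost to reach the saddle point? I split the climb into its parts. Each partner has to bend into its saddle-point shape, and the bent partners then attract each other. The electronic distortion energy of partner B at B3LYP-D3(BJ)/def2-SVP in the gas phase, 11.5 kcal/mol, is smaller than that of partner A, 14.7 kcal/mol. The 14.7 kcal/mol of electronic energy to distort partner A, the 11.5 kcal/mol of electronic energy to distort partner B and the electronic interaction energy of -18.3 kcal/mol between them add up to the barrier of 7.9 kcal/mol in electronic energy above the separated molecules at B3LYP-D3(BJ)/def2-SVP in the gas phase.

I commit to the number that settles the height. Next comes a 26.5 kcal/mol barrier at ωB97M-V/def2-TZVP//B3LYP-D3(BJ)/def2-SVP in the gas phase, in free energy (harmonic, 1 atm), above the separated molecules. The blind forecast of 22.0 kcal/mol for the barrier in free energy (harmonic, 1 atm) above the separated molecules at ωB97M-V/def2-TZVP//B3LYP-D3(BJ)/def2-SVP in the gas phase came out 4.5 kcal/mol too low.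

One question remains, and it concerns the bonds. The charges are IAO charges and the bond orders are of Wiberg's kind, in the IAO basis, at B3LYP-D3(BJ)/def2-SVP. How far have the new bonds come? The bond order of C1-C2 at the transition state, 0.26, and that of N8-C7, 0.24, are about the same. C1-C2 has covered 26% of the way to its product bond order at the transition state, and N8-C7 has covered 22% of the way to its product bond order. I check the bonds of the starting molecules too, and find a bond order of 1.30 for C1-N9, a bond order of 2.50 for C2-C7 and a bond order of 2.27 for N9-N8.

The motion over the saddle point is worth a look. Of the stretching of the two forming bonds in the imaginary mode, C1-C2 makes up 54%. I note a synchronicity of 0.92 at the transition state as well. The two forming bonds have made 24% of their change in bond order on average at the transition state.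

That brings me to where the saddle point sits on the path. The blind forecast that the transition state would be early holds: the saddle point is early.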